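`Fc1ccccc1[C:1]#[N+:9][S-:3].CO[CH:8]=[CH2:7]`

An ortho-fluorophenyl group sits on C1 of `Fc1ccccc1[C:1]#[N+:9][S-:3]`, and a methoxy group sits on C8 of `CO[CH:8]=[CH2:7]`. The product is `CO[C@@H:8]1[S:3][N:9]=[C:1](c2ccccc2F)[CH2:7]1`. As drawn, from left to right, this step is a 1,3-dipolar cycloaddition of a nitrile sulfide to an alkene. In the nitrile sulfide, C1 is bonded to the aryl ring and joined by a triple bond to N9, which bears a formal positive charge; S3, the end atom on N9, bears a formal negative charge. In the alkene, C8 carries the methoxy oxygen and one hydrogen, while C7 is a methylene end with two hydrogens. The product is neutral, with no formal charge on any atom. It contains a five-membered ring of three carbons, one nitrogen and one sulfur. Two bonds are new on the product side: C1-C7 forms, joining the aryl-bearing carbon to the methylene end, and S3-C8 forms, joining sulfur to the methoxy-bearing carbon. No bond breaks outright. C7-C8 drops to a single bond, and C1-N9, triple in the nitrile sulfide, is a double bond in the product. C8 now carries sulfur, C7, the methoxy oxygen and one hydrogen; it is a stereocentre, drawn with one configuration. Both levels are run on one set of geometries, from B3LYP-D3(BJ)/def2-SVP; by reaction energy is meant the difference between the separate, relaxed molecules of the two sides; the comparison is of electronic energies in the gas phase. From B3LYP/def2-SVP to B3LYP-D3(BJ)/def2-SVP this step's reaction energy goes from -35.5 kcal/mol to -43.1 kcal/mol; that is a shift of -7.6 kcal/mol. In this class, with 792 steps counted, the median shift is -10.1 kcal/mol, with eight of ten between -11.9 kcal/mol and -8.1 kcal/mol; this step is among those counted and lies over that span. For a further step in this class, take 10.1 kcal/mol off the value at B3LYP/def2-SVP, and the result estimates its reaction energy at B3LYP-D3(BJ)/def2-SVP, with a margin of 2.0 kcal/mol (how far the span above reaches from its median); it is the shift's spread that the margin measures: how near either level comes to the true value is another matter. This step by the rule: -35.5 kcal/mol less 10.1 kcal/mol comes to -45.6 kcal/mol, against -43.1 kcal/mol at B3LYP-D3(BJ)/def2-SVP; 2.5 kcal/mol apart, outside the margin. B3LYP-D3(BJ)/def2-SVP puts this step's reaction energy too high: on the same geometries ωB97M-V/def2-TZVP gives -51.3 kcal/mol.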